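A: Read the step as drawn, `CC(C)C[C:2](=O)[O:1]/[C:3](C)=[CH:9]\[C:5](C(F)(F)F)=[O:8]>>CC(C)C[C:2](=O)[O:8]/[C:5](C(F)(F)F)=[CH:9]\[C:3](C)=[O:1]`. C2 is an acyl carbon: it bears a carbonyl oxygen and a branched four-carbon chain, and on the left it is bonded to O1. O1 sits on C3, which also carries a methyl group and a double bond to C9. C9 has one hydrogen and is bonded to C5, and C5 carries the trifluoromethyl group and the carbonyl oxygen O8.

B: What has changed on the right?

A: C2 now stands on O8, still with its chain and its carbonyl oxygen. So O8-C2 forms and O1-C2 breaks.

B: And the backbone between the two oxygens?

A: It swaps its drawn bonds. C3-O1 rises to a double bond and O8-C5 drops to a single bond, while C5-C9 rises to a double bond and C9-C3 drops to a single bond. The methyl group now stands on a ketone carbon, and the trifluoromethyl group on the enol carbon that holds the ester oxygen. As drawn, from left to right, this step is a 1,5-shift of an acyl group between the two oxygens of an enol ester of a 1,3-dicarbonyl compound.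

B: Which structures carry the energies?

A: The saddle point and the minima on both sides were optimised at B3LYP-D3(BJ)/def2-SVP. Every other level here is a single point on those same structures.

B: Then two questions are open. What does going from the geometry's own level to each of the others do to the barrier, and how high is the barrier at each level?

A: Let us take the shifts ahead of the barriers. Unless something else is named, an energy here is an electronic energy at B3LYP-D3(BJ)/def2-SVP in the gas phase, and a barrier is counted from the reactant at its lowest located minimum. Set against B3LYP-D3(BJ)/def2-SVP, B3LYP-D3(BJ)/6-31G(d)//B3LYP-D3(BJ)/def2-SVP moves the barrier, counted from the reactant at its lowest located minimum, by 0.3 kcal/mol, which counts as about the same, both in electronic energy in the gas phase.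

B: And the remaining three levels, one by one?

A: Set against B3LYP-D3(BJ)/def2-SVP, ωB97M-V/def2-TZVP//B3LYP-D3(BJ)/def2-SVP raises the barrier, counted from the reactant at its lowest located minimum, by 2.8 kcal/mol, both in electronic energy in the gas phase. Next, set against B3LYP-D3(BJ)/def2-SVP, ωB97X-D/6-311+G(d,p)//B3LYP-D3(BJ)/def2-SVP raises the barrier, counted from the reactant at its lowest located minimum, by 3.1 kcal/mol, both in electronic energy in the gas phase. And finally, set against B3LYP-D3(BJ)/def2-SVP, ωB97X-D/def2-TZVP//B3LYP-D3(BJ)/def2-SVP raises the barrier, counted from the reactant at its lowest located minimum, by 3.6 kcal/mol, both in electronic energy in the gas phase.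

B: What are the barriers themselves, in the same order of levels?

A: Keeping the structures of the saddle point and of the minima on both sides as B3LYP-D3(BJ)/def2-SVP gave them, the barrier in electronic energy above the reactant at its lowest located minimum in the gas phase is 13.2 kcal/mol at B3LYP-D3(BJ)/def2-SVP, 12.9 kcal/mol at B3LYP-D3(BJ)/6-31G(d), 16.0 kcal/mol at ωB97M-V/def2-TZVP, 16.4 kcal/mol at ωB97X-D/6-311+G(d,p) and 16.8 kcal/mol at ωB97X-D/def2-TZVP.

B: Now the reaction energies, how do the two sides of the step lie against each other?

A: The calculation has a reaction energy in electronic energy between the separate, relaxed molecules of the two sides at B3LYP-D3(BJ)/def2-SVP in the gas phase that comes to 0.2 kcal/mol, and beside it a reaction energy in electronic energy between the separate, relaxed molecules of the two sides at B3LYP-D3(BJ)/6-31G(d)//B3LYP-D3(BJ)/def2-SVP in the gas phase that comes to 0.2 kcal/mol. Next stand a reaction energy in electronic energy between the separate, relaxed molecules of the two sides at ωB97M-V/def2-TZVP//B3LYP-D3(BJ)/def2-SVP in the gas phase that comes to -0.1 kcal/mol and a reaction energy in electronic energy between the separate, relaxed molecules of the two sides at ωB97X-D/6-311+G(d,p)//B3LYP-D3(BJ)/def2-SVP in the gas phase that comes to 0.2 kcal/mol. The list closes with a reaction energy in electronic energy between the separate, relaxed molecules of the two sides at ωB97X-D/def2-TZVP//B3LYP-D3(BJ)/def2-SVP in the gas phase that comes to 0.2 kcal/mol.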